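What can be read off the drawing alone? The reactant is `[H]/N=C(C)/C=C/N`, with labels `[H]/[N:9]=[C:1](C)/[CH:4]=[CH:5]/N`. N9 is an imine nitrogen that carries one hydrogen and is double-bonded to C1. C1 bears a methyl group and is joined to C4. C4 is double-bonded to C5, and C5 carries an amino group and the hydrogen H5. The product is `C/[C:1]([NH2:9])=[CH:4]/[C-:5]=[NH2+]`. There the former H5 sits on N9, C5 is drawn with a negative formal charge, and the nitrogen next to it is drawn with a positive one.

Which bonds have to change? N9-H5 forms. C5-H5 breaks. In the drawing C1-N9 drops to a single bond, C1-C4 rises to a double bond, C4-C5 drops to a single bond, and the bond from C5 to its amino nitrogen rises to a double bond. The reacting atoms N9, C1, C4, C5 and H5 make a ring of five atoms at the transition state.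

What would somebody say who had only these structures? The forecaster reasoned that the charge-separated product should be costly without a surrounding medium. It reasoned that the transition state should therefore look like the product, with the hydrogen already close to the nitrogen. The forecaster thought that the cost would come from stretching the bond from carbon to hydrogen and from forcing the ring, and that the charged product would add to it. The forecaster pictured a single saddle with no intermediate and no shoulder. It reasoned that the bond to carbon would lengthen at the outset, and that the bond to nitrogen would tighten only as the hydrogen came near.

Each of these claims needs a number. What do the numbers mean? For the energies, energies are given in electronic energy at B3LYP-D3(BJ)/def2-SVP in the gas phase, unless something else is named, and a barrier is counted from the minimum at the reactant end of the path. For the bonding, the bond orders are of Wiberg's kind, in the IAO basis and the charges are IAO charges.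

The place to look is the top of the path, where H5 stands between its two partners. The calculation gives that at 44% of the stretch of the path in which the bonds change the electronic energy at B3LYP-D3(BJ)/def2-SVP in the gas phase is 33.7 kcal/mol above the minimum at the reactant end of the path, with N9-H5 at 1.24 Å (bond order 0.51), C5-H5 at 1.53 Å (0.40). How high is this as a barrier? The path's own level gives a barrier of 33.7 kcal/mol in electronic energy above the minimum at the reactant end of the path at B3LYP-D3(BJ)/def2-SVP in the gas phase. On the same geometry the calculation also gives a barrier of 36.5 kcal/mol in electronic energy above the minimum at the reactant end of the path at ωB97M-V/def2-TZVP//B3LYP-D3(BJ)/def2-SVP in the gas phase. On the height, the blind forecast of 35.0 kcal/mol for the barrier in electronic energy above the minimum at the reactant end of the path at B3LYP-D3(BJ)/def2-SVP in the gas phase came out 1.3 kcal/mol too high, which counts as a hit.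

Where does this top lie with respect to the bond changes? On that question, the blind forecast that the transition state would be late does not hold: judged by how far the bond changes have come, the transition state is central.

Does one of the two bonds to H5 run ahead of the other? On the sequence, the forecast that C5-H5 would change before N9-H5 along the path does not hold: along the path C5-H5 and N9-H5 change together.

What remains to be known is how things stand beyond the top: where H5 is, and what the energy is there. The calculation gives that at 75% of the stretch of the path in which the bonds change the electronic energy at B3LYP-D3(BJ)/def2-SVP in the gas phase is 29.0 kcal/mol above the minimum at the reactant end of the path, with N9-H5 at 1.06 Å (bond order 0.76), C5-H5 at 1.91 Å (0.14).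

Is there any second event on the way? On the shape of the path, the blind forecast that the path would run in one stage holds: the path runs in one stage.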